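The forecaster could see the structures, the bonds that change, the level and the medium; it could see no number of the calculation. The reaction as drawn is `c1(-n2[c:5]([O-:8])c(c(n2-c2ccc(cc2)Cl)=O)C(=O)Nc2ccc(cc2)OC)ccc(Cl)cc1.[CH3:9][Cl:3]>>c1(ccc(cc1)Cl)-n1[c:5]([O:8][CH3:9])c(C(=O)Nc2ccc(cc2)OC)c(n1-c1ccc(Cl)cc1)=O.[Cl-:3]`.

The change drawn is a substitution of halide by an aryloxide.

In the substrate the oxygen O8 carries the formal negative charge and is bonded to C5. In the chloromethane the methyl carbon C9 is bonded to Cl3. O8-C9 forms, C9-Cl3 breaks, and Cl3 leaves as chloride.

How high should the barrier be? The forecaster reasoned that O8 would be a weak nucleophile for an oxyanion. It reasoned that the charge should spread over both carbonyl groups and the central ring carbon. The two chlorinated aryl groups on nitrogen should pull further on that charge. The amide hydrogen should hold the charge on O8 in place, and the forecaster thought that this hold would have to be partly given up at the transition state. The large anion should bind the chloromethane below the separate molecules, and the forecaster reasoned that this would offset part of the intrinsic barrier. The stabilized charge should keep the transition state above the separated molecules.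

What should the transition state look like? The forecaster reasoned that a poor nucleophile and a small driving force should give a fairly late, loose transition state. It expected C9-Cl3 to be stretched beyond its usual length. It expected O8-C9 to stay well beyond a finished ether bond.

Now the calculation. The origin of energies and coordinates is a neural network potential, OrbMol v2. Numbers mean gas-phase electronic energy, measured from the isolated molecules, unless said otherwise.

How large is the barrier, then? The step comes out with a 24.4 kcal/mol barrier. The blind forecast of 13.0 kcal/mol for the barrier ended up 11.4 kcal/mol too low. The path began from a single initial conformer.

How much charge has moved between the two partners at the saddle point? GFN2-xTB yielded both the charges and the Wiberg bond orders. The substrate has given up charge at the transition state, and the chloromethane has taken up charge at the saddle point.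

And the bonds themselves? The saddle point carries O8-C9 with a bond order of 0.52 at the transition state, C9-Cl3 with a bond order of 0.32 and C5-O8 with a bond order of 1.36.

What are the lengths of the forming bond? The new bond shows an O8-C9 distance of 1.45 Å in the path's last minimum, and the saddle point has an O8-C9 length of 1.79 Å at the transition state. The forecast of 1.95 Å for O8-C9 ended up 0.16 Å too long.

The bond that breaks remains. It shows C9-Cl3 at 1.80 Å at the path's reactant end, set against a C9-Cl3 distance of 2.48 Å at the saddle. The forecast of 2.17 Å for C9-Cl3 was 0.31 Å too short. The potential was trained to match ωB97M-V/def2-TZVPD.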